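`C[C:6](C)(c1ccc(Cl)cc1)[c:3]1[n:7][o:5][c:2](=O)[o:1]1`

C6 carries two methyl groups, a para-chlorophenyl ring and no hydrogen, and its remaining bond goes to C3 of a heterocycle, in the reaction as drawn: `C[C:6](C)(c1ccc(Cl)cc1)[c:3]1[n:7][o:5][c:2](=O)[o:1]1>>C[C:6](C)(c1ccc(Cl)cc1)[N:7]=[C:3]=[O:1].O=[C:2]=[O:5]`. The step drawn here, read from left to right, is a loss of carbon dioxide from a dioxazolone to an isocyanate (the Lossen type).

The left side holds one molecule, the dioxazolone `C[C:6](C)(c1ccc(Cl)cc1)[c:3]1[n:7][o:5][c:2](=O)[o:1]1`. Its heterocycle is a five-membered ring. Inside that ring C3 has N7 and O1 as neighbours, N7 is bonded to O5, and O5 and O1 both sit on C2. C2 also carries a doubly bonded oxygen outside the ring, the one oxygen of the molecule that has no label. N7 has no substituent of its own, and neither has O5 or O1.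

The right side holds two molecules. One is the isocyanate `C[C:6](C)(c1ccc(Cl)cc1)[N:7]=[C:3]=[O:1]`, in which N7 sits on C6 and C3 stands between N7 and O1, with a double bond to each. The other is carbon dioxide `O=[C:2]=[O:5]`, built from C2, O5 and the unlabelled oxygen.

One bond is new on the product side: C6-N7 forms. Three bonds are gone: C6-C3 breaks, N7-O5 breaks and C2-O1 breaks. C6 passes from C3 to N7. C3-O1 rises to a double bond, and O5-C2 rises to a double bond.

Both levels are run on one set of geometries, from B3LYP-D3(BJ)/def2-SVP; a reaction energy is the difference between the separate, relaxed molecules of the two sides; electronic energies in the gas phase are used throughout. For this step the calculation gives a reaction energy of -41.8 kcal/mol at B3LYP-D3(BJ)/def2-SVP and of -46.3 kcal/mol at B3LYP-D3(BJ)/def2-TZVP: a shift of -4.5 kcal/mol. Among the 256 steps counted for this class, the shift has a median of -3.9 kcal/mol, eight of ten from -4.5 kcal/mol to -3.5 kcal/mol; among those counted, this step lies at the lower end of that span. With a further step of this class in hand, the reaction energy at B3LYP-D3(BJ)/def2-TZVP is estimated as the one at B3LYP-D3(BJ)/def2-SVP less 3.9 kcal/mol, give or take 0.6 kcal/mol, as far as that span reaches from the median; that margin is on the change of level alone. On this step: -41.8 kcal/mol less 3.9 kcal/mol gives -45.7 kcal/mol, where B3LYP-D3(BJ)/def2-TZVP gives -46.3 kcal/mol, 0.6 kcal/mol away, inside the margin.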